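`C[C:6]1=[C:5](C2CCC2)[CH2:8]O[CH2:1]1>>C[c:6]1[c:5](C2CCC2)[cH:8]o[cH:1]1.[H][H]`

`C[C:6]1=[C:5](Oc2ccccc2)[CH2:8]O[CH2:1]1>>C[c:6]1[c:5](Oc2ccccc2)[cH:8]o[cH:1]1.[H][H]`

Taken from left to right as drawn, the one reaction is a loss of dihydrogen from a five-membered ring (a 1,4-elimination across the ring) and so is the other.

Same in both reactions: the atoms that react, C1, C5, C6, C8, H1 and H8, and how they are bonded on each side. Left-hand side, in each case: one molecule, a five-membered ring that runs C1, oxygen, C8, C5, C6 and back to C1, with its ring double bond between C5 and C6 and a methyl group on C6. C1 and C8 are methylene carbons. Right-hand side, in each case: two molecules. One is dihydrogen, the other the ring again, now with one hydrogen each on C1 and C8. New on the right: H8-H1. Gone: H8-C8 and C1-H1. Within the ring, C8-C5 rises to a double bond, C6-C1 rises to a double bond, and C5-C6 drops to a single bond. The one changed group is the substituent on C5. In the cyclobutyl member it is a cyclobutyl ring, bonded to C5 through one of its carbons; in the phenoxy member it is a phenoxy group, bonded to C5 through its oxygen. On both sides of each reaction it sits on C5, an atom whose ring bonds change, directly next to C8, which gives up H8, and two bonds away from C1, which gives up H1.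

Neither kind of energy has structures of its own: structures and harmonic frequencies are those of B3LYP-D3(BJ)/def2-SVP; a reaction energy is, for both members, the difference between the separate, relaxed molecules of the two sides, left-hand side subtracted from right-hand side; which member has the lower, that is the more negative, reaction energy is said only for differences above 1.0 kcal/mol; only the kind of energy changes; level and medium stay B3LYP-D3(BJ)/def2-SVP and the gas phase; in the free energies the temperature is 298.15 K and each molecule is an ideal gas at 1 atm; one molecule ends as two in both reactions: translation and rotation are gained at the cost of vibration, a gain of entropy that the free energy counts and the electronic energy does not.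

The cyclobutyl member has a reaction energy of 14.0 kcal/mol in electronic energy, the phenoxy member one of 15.5 kcal/mol: the cyclobutyl member is lower in reaction energy by 1.5 kcal/mol.

Taken in free energy, the reaction energy is 0.1 kcal/mol in the cyclobutyl member's case and 1.5 kcal/mol in the phenoxy member's; the difference comes to 1.4 kcal/mol, and the lower value belongs to the cyclobutyl member.

Subtracting the cyclobutyl member's reaction energy from the phenoxy member's gives the energy of a formal exchange: the phenoxy member's reaction forwards, the cyclobutyl member's backwards.

Between electronic energy and free energy the shifts in reaction energy are -13.9 kcal/mol for the cyclobutyl member, -14.0 kcal/mol for the phenoxy member; the difference between the two changes by 0.1 kcal/mol, from +1.5 kcal/mol to +1.4 kcal/mol.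

From 178 reactions of this class 213 pairs were formed and counted: by size, reaction energies shift by 14.7 kcal/mol in the median and differences change by 0.2 kcal/mol; eight in ten differences change by no more than 0.4 kcal/mol; of 88 pairs with a lower member in electronic energy, that member is still the lower in free energy in 74, the other one in none, and the call is too close in 14; this pair is part of that count.

If a further pair from the class is to be judged, carry the difference in electronic energy over unchanged; eight times out of ten the difference in free energy lies within 0.4 kcal/mol of that; the ranking is kept in 74 of 88 ranked pairs; the 0.2 kcal/mol of a difference compares with 14.7 kcal/mol for a reaction energy on its own: at least double; the counts compare one setting with the other and give no verdict on the harmonic treatment.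

For this pair the rule is off by 0.1 kcal/mol, a miss within the 0.4 kcal/mol that covers eight pairs in ten; the ranking is the same both times: the cyclobutyl member lies lower in electronic energy and in free energy.

How often such an estimate holds was counted on some computed cases of the class; for further cases it may hold less often.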